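Which bonds change in the step `COC/[N:2]=[C:1](\C)[N:5](C)[C:7](C)=O>>COC[N:2](/[C:1](C)=[N:5]/C)[C:7](C)=O`, and how high is its barrier?

The bond to be made is C7-N2, and the bond to be broken is C7-N5. As drawn, from left to right, this step is a 1,3-shift of an acyl group between the two nitrogens of an amidine.

The reactant is an open-chain amidine, and its central carbon is C1. C1 carries a methyl group, a double bond to N2 and a single bond to N5. N2 carries one further substituent, a methoxymethyl group, attached through its methylene carbon. Across the double bond between N2 and C1, the drawing places this methoxymethyl group on the same side as the methyl group of C1, opposite N5. N5 has three single bonds: to C1, to a methyl group and to C7. C7 is the carbonyl carbon of an acetyl group, and it bears a methyl group and a doubly bonded oxygen. Neither molecule as drawn contains a ring, and no atom carries a formal charge. The oxygen of the methoxymethyl group and the acetyl oxygen stand outside the bonds that change.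

In the same step, N5-C1 rises to a double bond and C1-N2 drops to a single bond. The product has C7-N2 as its new bond. N2 now bears the acetyl group, the methoxymethyl group and C1, all through single bonds. N5 now bears its methyl group and a double bond to C1, and the drawing places that methyl group opposite N2.

Geometries from B3LYP-D3(BJ)/def2-SVP; on them electronic energies in the gas phase, barriers from the reactant at its lowest located minimum. The barrier of this step: 31.5 kcal/mol at M06-2X/def2-TZVP; 29.3 kcal/mol at ωB97M-V/def2-TZVP; the move, -2.2 kcal/mol. That move has a median of -1.8 kcal/mol in its class (59 steps computed alike) and runs from -2.1 kcal/mol to -1.3 kcal/mol in eight of ten: this step lies under the lower end of that span. Add the class's median to a barrier at M06-2X/def2-TZVP: in eight of ten or more of these steps the sum lay within 0.5 kcal/mol of the barrier at ωB97M-V/def2-TZVP; on a next step of the class allow for as much. On this step itself 31.5 kcal/mol with the median added gives 29.7 kcal/mol, 0.4 kcal/mol from the 29.3 kcal/mol at ωB97M-V/def2-TZVP: within that allowance; that allowance is the span's longer side: a step can lie beyond the nearer end of the span and within the allowance; with nothing added the two barriers lie 2.2 kcal/mol apart; this step is one of the 59 steps counted.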